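Read the groups off `C[c:5]1[n:4][c:1](N)[c:7](O)[n:8]1C>>C[C:5]1=[N:4][C:1]1(N)/[C:7](O)=[N:8]/C`: C5 carries a methyl group, N8 a methyl group, C1 an amino group, C7 a hydroxyl group, and N4 carries no substituent. The bonds that change in this step: a carbon-carbon bond forms, an aromatic carbon-nitrogen bond breaks, two aromatic carbon-nitrogen bonds become double bonds, an aromatic carbon-carbon bond becomes a single bond and an aromatic carbon-nitrogen bond becomes a single bond; the members of its class, steps that start from one molecule, drawn from two public data sets and recomputed here, share this pattern. Membership goes by the changing bonds and by which of them share an atom, not by what else the molecule bears; the largest member has 9 non-hydrogen atoms.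

What is the molecule on the left? It is an imidazole, a five-membered aromatic ring of C5, N4, C1, C7 and N8, with N4 and N8 as its two nitrogens. C5 stands between those two nitrogens. C1 and C7 are bonded to each other, with the amino-bearing C1 next to N4 and the hydroxyl-bearing C7 next to N8. Which bonds change, and how? N8-C5 breaks, and C1-C5 forms. C7-C1 drops to a single bond, C1-N4 drops to a single bond, N8-C7 rises to a double bond and C5-N4 rises to a double bond. What do you have on the right? You have a new three-membered ring of C1, N4 and C5, with a double bond between C5 and N4. C1 is now a saturated ring carbon bearing the amino group and the open chain through C7. C7 carries the hydroxyl group and a double bond to N8, which now stands outside any ring and bears its methyl group.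

One level throughout, B3LYP-D3(BJ)/def2-SVP, gas phase, geometries and harmonic frequencies included; in this class one molecule passes through the saddle point; each barrier is taken from the minimum at the reactant end of the path. The energy that vibrations keep at absolute zero, the zero-point energy, differs between starting point and saddle point: that difference is added to the electronic barrier. For this step the calculation gives 92.5 kcal/mol in electronic energy and 88.4 kcal/mol with zero-point energy: its correction is -4.1 kcal/mol. The class is counted over 51 steps: their median correction is -3.8 kcal/mol, and four in five of them fall between -4.5 kcal/mol and -3.1 kcal/mol; the step told here lies inside that range. An estimate for a further step of the class: its electronic barrier with 3.8 kcal/mol taken off, give or take 0.7 kcal/mol; at least four counted steps in five bear that out. Checked on this step itself: 88.7 kcal/mol from the rule, 88.4 kcal/mol from the calculation, a distance of 0.3 kcal/mol, inside the margin.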